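Drawing first, for later me: `CC/[C:5]([CH:1]=[O:3])=[C:6](\C)[CH3:2]>>CC/[C:5](=[CH:1]/[OH:3])[C:6](C)=[CH2:2]`. C5 carries an ethyl group and the aldehyde carbon C1; C6 carries two methyl groups, and one of them is C2, with H2 among its hydrogens. As drawn, from left to right, this step is a [1,5] sigmatropic shift of hydrogen from a methyl group, cis to the carbonyl group, to the oxygen of an enone or enal, giving a dienol. On the left stands `CC[C:5]([CH:1]=[O:3])=[C:6](C)[CH3:2]`, an enal: C1 holds O3 as its carbonyl oxygen, with a double bond between C5 and C6. On the right stands `[CH2:2]=[C:6](C)/[C:5](=[CH:1]\[OH:3])CC`, a dienol with a hydroxyl group on C1 and a methylene end at C2. The new bond on the product side is H2-O3, and H2-C2 is gone: H2 passes from C2 to O3. C2-C6 rises to a double bond and C5-C1 rises to a double bond. C6-C5 drops to a single bond and C1-O3 drops to a single bond. Both levels are run on one set of geometries, from B3LYP-D3(BJ)/def2-SVP; reaction energies are differences between the reactant and the product, each at its lowest located minimum; the comparison is of electronic energies in the gas phase. This step's reaction energy is 6.0 kcal/mol at M06-2X/def2-TZVP and 7.7 kcal/mol at ωB97M-V/def2-TZVP: a shift of +1.7 kcal/mol. For this class (153 counted steps), shifts run from +1.5 kcal/mol to +2.0 kcal/mol in eight cases of ten, with a median of +1.8 kcal/mol; among those counted, this step lies inside that span. With a further step of this class in hand, add 1.8 kcal/mol to the value at M06-2X/def2-TZVP, and the result estimates its reaction energy at ωB97M-V/def2-TZVP; the margin is 0.3 kcal/mol (how far the span above reaches from its median); that margin is on the change of level alone. On this step: 6.0 kcal/mol plus 1.8 kcal/mol gives 7.8 kcal/mol, where ωB97M-V/def2-TZVP gives 7.7 kcal/mol, 0.1 kcal/mol away, inside the margin.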